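Class, a forecaster handed these structures would look at the methoxy group first. Take the step as drawn: `CO/[CH:8]=[CH:3]/[CH:1]=[CH:2]/C.FC[CH:6]=[O:7]>>CO[C@H:8]1[CH:3]=[CH:1][C@@H:2](C)[O:7][C@H:6]1CF`. As drawn, from left to right, this step is a hetero-Diels-Alder reaction of a diene with a heterodienophile. Partner A is `C/[CH:2]=[CH:1]/[CH:3]=[CH:8]/OC`, which bears C1, C2, C3 and C8, and partner B is `[O:7]=[CH:6]CF`, which bears C6 and O7.

Read the labels with me. The methoxy group is attached to C8, the methyl group to C2 and the fluoromethyl group to C6. Two bonds form, C8-C6 and C2-O7, and a six-membered ring closes with O7 inside it. C8-C3, C1-C2 and C6-O7 each drop to a single bond, and C3-C1 rises to a double bond.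

What would you make of that with no computer at hand? The forecaster reasoned, mistakenly, that the methoxy group would make C8 the most electron-rich end of the diene, when in fact a donor on C8 enriches the far end, C2. It reasoned that the fluoromethyl group would draw density from the aldehyde and leave C6 a good electrophilic partner. The forecaster expected a short C8-C6 distance at the transition state. The forecaster expected C2-O7 to be considerably longer, because oxygen would be the less electrophilic end of the aldehyde and the methyl group on C2 would contribute little polarization.

How high would the climb be? The forecaster thought a carbon-oxygen double bond would be reluctant to enter a six-membered transition state. It expected the methoxy group and the fluorine to lower the barrier appreciably, and it reasoned that bringing two molecules together would add an entropic cost. And the look of the saddle point? The forecaster judged the transition state central on the way from reactants to product.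

Now open the calculation, and begin with the geometry, since you can picture that most easily. The optimised structure has C8-C6 at 2.02 Å at the transition state, and the forecast of 2.05 Å for C8-C6 is 0.03 Å longer than the calculated value and counts as a hit. For the new carbon-oxygen bond, the saddle point shows C2-O7 at 1.96 Å; the forecast of 2.35 Å for C2-O7 is 0.39 Å longer than the calculated value. Where do these two distances end up? The product has C8-C6 at 1.55 Å at the product end of the path and C2-O7 at 1.43 Å.

Distances alone give you only part of the story, so let us count electrons shared between the atoms. Throughout what comes next, by bond order is meant the Wiberg bond order in the IAO basis, by charge the IAO charge, at B3LYP-D3(BJ)/def2-SVP. The saddle point carries C8-C6 with a bond order of 0.47 at the transition state and C2-O7 with a bond order of 0.40. How far is that along the way? C8-C6 has covered 49% of the way to its product bond order, and C2-O7 has covered 42% of the way to its product bond order. On average the two forming bonds stand at 45% of their change in bond order. On the overall position along the path, the blind forecast that the transition state would be central holds: this is a central transition state. Where do the bonds already in the drawing stand? You find C3-C1 with a bond order of 1.47 at the transition state, C8-C3 with a bond order of 1.30 and C1-C2 with a bond order of 1.38, and the carbonyl has C6-O7 with a bond order of 1.37. Does the path pause anywhere between the two ends? The path runs in one stage.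

Now to the energies, with one convention to fix in your notes: unless something else is named, an energy here is a free energy (low modes after Grimme, 1 atm) at ωB97M-V/def2-TZVP on geometries from B3LYP-D3(BJ)/def2-SVP in the gas phase and a barrier is counted from the separated molecules. Which pair of frontier orbitals stands closer? The gap from the HOMO of partner A to the LUMO of partner B at B3LYP-D3(BJ)/def2-SVP, 4.2 eV, is smaller than the gap from the HOMO of partner B to the LUMO of partner A at B3LYP-D3(BJ)/def2-SVP, 7.2 eV. What does each partner pay to reach the saddle-point geometry, and what comes back from their contact? The 29.2 kcal/mol of electronic energy to distort partner A, the 16.6 kcal/mol of electronic energy to distort partner B and the electronic interaction energy of -28.8 kcal/mol between them add up to the barrier of 17.0 kcal/mol in electronic energy above the separated molecules at B3LYP-D3(BJ)/def2-SVP in the gas phase. Compare the two sides of the step next, and you get a -6.2 kcal/mol reaction energy at ωB97M-V/def2-TZVP//B3LYP-D3(BJ)/def2-SVP in the gas phase, in free energy (low modes after Grimme, 1 atm), between the separate, relaxed molecules of the two sides. Finally, the question we began with, the height of the climb: the calculation arrives at a 39.9 kcal/mol barrier at ωB97M-V/def2-TZVP//B3LYP-D3(BJ)/def2-SVP in the gas phase, in free energy (low modes after Grimme, 1 atm), above the separated molecules. The blind forecast of 27.0 kcal/mol for the barrier in free energy (low modes after Grimme, 1 atm) above the separated molecules at ωB97M-V/def2-TZVP//B3LYP-D3(BJ)/def2-SVP in the gas phase lies 12.9 kcal/mol under the calculated value.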